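In `C/[CH:3]=[CH:5]/[CH2:4][SiH2:9]c1cccc(Cl)c1>>C[C@@H:3]([CH:5]=[CH2:4])[SiH2:9]c1cccc(Cl)c1` the bond to be made is Si9-C3 and the bond to be broken is Si9-C4. The step drawn here, read from left to right, is a 1,3-silyl shift of an allylsilane.

The reactant has a chain of four carbons with a silicon atom on one end. C4 is the methylene carbon at that end: it carries two hydrogens and is joined to Si9 on one side and to C5 on the other. C5 carries one hydrogen and is doubly bonded to C3. C3 carries one hydrogen and the methyl group that ends the chain. The double bond is drawn trans, with the methyl group on C3 and C4 on C5 on opposite sides. Si9 bears two hydrogens and an aryl ring, and that ring has a chlorine meta to the silicon. The aryl ring, the two hydrogens on Si9 and the methyl group on C3 all keep their bonds through the step. The three carbons C3, C5 and C4 form the allyl unit, and the silicon sits on C4 in the reactant and on C3 in the product. In the same step C4-C5 rises to a double bond and C5-C3 drops to a single bond. The product has a new stereocentre at C3, drawn as one configuration, which bears hydrogen, the methyl group, Si9 and C5, and C4 is now the terminal methylene of a vinyl group.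

Gas phase, electronic energies, barriers from the reactant at its lowest located minimum; the geometries come from B3LYP-D3(BJ)/def2-SVP. +1.4 kcal/mol: by so much this step's barrier moves from M06-2X/def2-TZVP, 44.7 kcal/mol, to ωB97M-V/def2-TZVP, 46.1 kcal/mol. Over 138 steps of the class, computed alike, that change has a median of +1.5 kcal/mol; its middle eight tenths run from +1.1 kcal/mol to +2.0 kcal/mol: this step lies inside that span. What to allow for on a next step of this class computed alike: 0.5 kcal/mol around the barrier at M06-2X/def2-TZVP with the class's median added, as in eight of ten or more of these steps. For this step too the sum came within the allowance: 46.2 kcal/mol, 0.1 kcal/mol from its barrier at ωB97M-V/def2-TZVP; taken as it is, the barrier at M06-2X/def2-TZVP misses that at ωB97M-V/def2-TZVP by 1.4 kcal/mol; this step is itself among the 138 steps counted.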